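What happens to this pair, `C/[N:3]=[N+:7](\C)[N-:2]C(=O)C(F)(F)F.C/[CH:5]=[CH:6]/C>>C[N:3]1[N:7](C)[N:2](C(=O)C(F)(F)F)[C@@H:6](C)[C@@H:5]1C`, and how high is the barrier on the way to the ring?

Two bonds have to be made: N3-C5 forms and N2-C6 forms. N3-N7 drops to a single bond and C5-C6 drops to a single bond. No link between two atoms is broken outright.

Let us read the two partners as drawn, to see where those bonds belong. In `C/[N:3]=[N+:7](\C)[N-:2]C(=O)C(F)(F)F` three nitrogens stand in a chain: N3, N7 and N2. The middle atom, N7, carries a methyl group and a formal positive charge. N3, at one end of the chain, carries a methyl group and is doubly bonded to N7. N2, at the other end, carries a formal negative charge, is singly bonded to N7 and bears the trifluoroacetyl group through its carbonyl carbon. The two ends of the chain are the atoms that take on new partners.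

The other molecule, `C/[CH:5]=[CH:6]/C`, is a four-carbon alkene. C5 and C6 are joined by the double bond, each of them carries one methyl group and one hydrogen, and the two methyl groups stand trans across that bond as drawn.

Now link the ends. The new bonds join N3 to C5 and N2 to C6. Walk round the atoms N3, N7, N2, C6 and C5 and you are back at N3, so a five-membered ring closes. That ring is `C[C@H:5]1[C@H:6](C)[N:2](C(=O)C(F)(F)F)[N:7](C)[N:3]1C`. In the drawing the formal charges on N7 and N2 are gone, and each of the three nitrogens has three single bonds. All four methyl groups stay on the atoms that carried them, the trifluoroacetyl group stays on N2, and C5 and C6 are drawn as stereocentres.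

That leaves the height of the saddle point on the way to this ring.

Each number in a solvent rests on single points at the gas-phase geometries, in electronic energy at B3LYP-D3(BJ)/def2-SVP, and is set against the gas phase; the barrier is counted from the complex of the two partners; up to 0.5 kcal/mol counts as about the same. For this step the calculation gives a barrier of 15.0 kcal/mol in the gas phase. With the conductor-like model, acetonitrile raises the barrier by 2.7 kcal/mol; toluene raises it by 1.5 kcal/mol. With SMD, acetonitrile raises the barrier by 3.0 kcal/mol; toluene raises it by 1.1 kcal/mol. Which of the two continuum models is used, the conductor-like one or SMD, moves the barrier by no more than 0.5 kcal/mol for either solvent. The charges are IAO charges. The labelled atoms are N2, N3 and N7 of the nitrogen chain and C5 and C6 of the alkene, and at them N3-C5 forms, N2-C6 forms, N3-N7 drops to a single bond and C5-C6 drops to a single bond. The labelled atoms bear 0.35 e less charge, whatever its sign, at the transition state than at the reactant end of the path. Of every 100 steps computed alike whose labelled atoms bear over 0.10 e less charge, signs aside, at the transition state, acetonitrile in the conductor-like model lowers the barrier in 31, leaves it about the same in 35 and raises it in 34: this step is one of the 34 with the higher barrier; in SMD acetonitrile raises this step's barrier.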